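`C[Se@:6](=[O:8])[C:7](C)(CCC1CC1)[CH3:9]>>C[Se:6][OH:8].C[C:7](CCC1CC1)=[CH2:9]`

`COCCC[C:7](C)([CH3:9])[Se@:6](C)=[O:8]>>COCCC[C:7](C)=[CH2:9].C[Se:6][OH:8]`

Each of the two reactions drawn here, read from left to right, is a selenoxide syn elimination.

Both reactions share one reacting core. Each starting molecule is a selenoxide whose selenium atom Se6 carries a methyl group and the oxygen O8, and Se6 is joined to the tertiary carbon C7. Besides Se6, C7 bears a plain methyl group, the methyl carbon C9 with its hydrogen H9, and a side chain. The drawn changes are the same in both members: the H9-O8 bond forms, the H9-C9 bond breaks, the C7-Se6 bond breaks, Se6-O8 drops to a single bond, and C9-C7 rises to a double bond. The one difference lies in the side chain, which starts with two methylene carbons on C7 in each member. In the cyclopropyl member a cyclopropyl group ends that chain; in the methoxymethyl member a methoxymethyl group stands in its place. The changed group is thus two methylene carbons away from C7, on no reacting atom and on no atom next to one. Each member gives methaneselenenic acid, with its methyl group still on Se6, and a terminal alkene whose C7 bears a methyl group and the unchanged side chain.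

Both members' barriers are counted from the reactant at its lowest located minimum; both kinds of energy rest on the geometries computed at B3LYP-D3(BJ)/def2-SVP, and the harmonic frequencies are computed there too; every barrier below is computed at B3LYP-D3(BJ)/def2-SVP in the gas phase; which barrier is the lower is said only for gaps over 1.0 kcal/mol; the free energies are for 298.15 K, each molecule taken as an ideal gas at 1 atm.

For the cyclopropyl member the barrier in electronic energy is 16.6 kcal/mol, for the methoxymethyl member it is 19.9 kcal/mol, a gap of 3.3 kcal/mol with the cyclopropyl member as the lower.

In free energy one finds a barrier of 13.4 kcal/mol for the cyclopropyl member and of 13.7 kcal/mol for the methoxymethyl member; the gap, 0.3 kcal/mol, is too close to call.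

From electronic energy to free energy the cyclopropyl member's barrier moves by -3.2 kcal/mol and the methoxymethyl member's by -6.2 kcal/mol; with its sign, as the methoxymethyl member's barrier less the cyclopropyl member's, the gap reads +3.3 kcal/mol and then +0.3 kcal/mol: a move of 3.0 kcal/mol.

Over 76 counted pairs, made of 74 reactions of this class, the sizes of the moves have these medians: 3.9 kcal/mol for a barrier, 0.4 kcal/mol for a gap; for eight of ten gaps the move is 0.9 kcal/mol or less; 50 of the pairs have a gap that is called in electronic energy: in free energy the order is kept in 40 of these, turned round in 1 and too close to call in 9; the class's count takes in this pair too.

Should a further pair of this class come up, the gap in electronic energy stands for the gap in free energy, give or take 0.9 kcal/mol in eight cases of ten; a barrier by itself moves by 3.9 kcal/mol in the median, at least twice as far as a gap (0.4 kcal/mol); these numbers are on the change of the kind of energy alone, not on how true the harmonic treatment is.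

For this pair the gap's move is 3.0 kcal/mol: beyond the 0.9 kcal/mol that covers eight cases of ten; the cyclopropyl member has the lower barrier in electronic energy; in free energy the two are too close to call.

How often such an estimate holds was counted on some computed cases of the class; for further cases it may hold less often.

Outside that comparison, on the same geometries, the more reliable ωB97M-V/def2-TZVP gives electronic barriers of 24.7 kcal/mol for the cyclopropyl member and 25.7 kcal/mol for the methoxymethyl member. By those values the two barriers are too close to rank. In free energy, by the same corrections as above, they become 21.5 kcal/mol for the cyclopropyl member and 19.5 kcal/mol for the methoxymethyl member, so there the methoxymethyl member has the lower barrier.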